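In `CCOC(=O)[CH2:9][C@@H:8](CC)[O:6][C:7](SC)=[S:3]>>CCOC(=O)/[CH:9]=[CH:8]/CC.CS[C:7](=[O:6])[SH:3]`, C9 carries an ethyl ester group and the hydrogen H9, and its neighbour C8 carries an ethyl group and the oxygen O6. Bonded to O6 is C7, which also bears a methylthio group and the doubly bonded sulfur S3. The step drawn here, read from left to right, is a Chugaev elimination. As drawn, H9-S3 forms; H9-C9 and C8-O6 break. C9-C8 rises to a double bond, O6-C7 rises to a double bond and C7-S3 drops to a single bond. At the transition state the reacting atoms S3, C7, O6, C8, C9 and H9 form a ring of six atoms.

From the structures one would expect the ester on C9 to make H9 unusually acidic. The forecaster reasoned that negative charge left at C9 would spread into the ester. It pictured some carbanion-like character at the transition state. The forecaster judged that the ester would outweigh the ethyl group on C8. The forecaster concluded that H9-C9 would change before C8-O6. Conjugation of the alkene with the ester should lower the end of the path and bring the barrier down. The thiocarbonyl sulfur should also be a willing acceptor for hydrogen. The forecaster pictured the hydrogen partly transferred and the carbon-oxygen bond stretched at the transition state. That transition state should sit midway, and the motion should run in one continuous stage.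

In the calculation, energies are given in electronic energy at B3LYP-D3(BJ)/def2-SVP in the gas phase and a barrier is counted from the minimum at the reactant end of the path, unless something else is named. Bond orders are Wiberg bond orders in the IAO basis and charges are IAO charges. Around H9 and O6, once 50% of the stretch of the path in which the bonds change lies behind, the electronic energy at B3LYP-D3(BJ)/def2-SVP in the gas phase has come to 29.1 kcal/mol above the minimum at the reactant end of the path; H9-S3 measures 1.86 Å (bond order 0.24), H9-C9 measures 1.19 Å (0.64), C8-O6 measures 2.00 Å (0.40).

Where does the transition state lie? 58% of the stretch of the path in which the bonds change lies before the transition state. For the saddle point, the blind forecast that the transition state would be central holds: at the transition state the three forming and breaking bonds stand, on average, at 49% of their change in bond order; under 40% counts as early and over 60% as late, so it is central; the per cent of the stretch measures something else, the place on the way. At the transition state, C8-O6 is further along than H9-S3, and at the transition state, H9-C9 is less advanced than C8-O6.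

How high is that saddle point? The calculation gives a 34.7 kcal/mol barrier at ωB97M-V/def2-TZVP//B3LYP-D3(BJ)/def2-SVP in the gas phase, in electronic energy, above the minimum at the reactant end of the path. Beside it stands a 29.8 kcal/mol barrier at B3LYP-D3(BJ)/def2-SVP in the gas phase, in electronic energy, above the minimum at the reactant end of the path. The blind forecast of 31.0 kcal/mol for the barrier in electronic energy above the minimum at the reactant end of the path at B3LYP-D3(BJ)/def2-SVP in the gas phase lies 1.2 kcal/mol over the calculated value and counts as a hit.

Do the bonds change together or one after the other? H9-C9 reaches half of its change at 60% of the stretch of the path in which the bonds change, C8-O6 reaches half of its change at 47% of that stretch and H9-S3 reaches half of its change at 62% of that stretch. As to the sequence, the blind forecast that H9-C9 would change before C8-O6 along the path has the numbers leaning against it: they put C8-O6 ahead, though not by enough on every measure for a firm call.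

How many stages does the path have? The forecast that the path would run in one stage holds: the path runs in one stage.

Around S3 and C9, once 76% of the stretch of the path in which the bonds change lies behind, the electronic energy at B3LYP-D3(BJ)/def2-SVP in the gas phase has come to 21.5 kcal/mol above the minimum at the reactant end of the path; H9-S3 measures 1.39 Å (bond order 0.81), H9-C9 measures 1.72 Å (0.13), C8-O6 measures 2.16 Å (0.12). The path goes on beyond the point at 76% of that stretch: the energy there is still 20.1 kcal/mol above the minimum at the product end of the path. The step carries a 1.4 kcal/mol reaction energy at B3LYP-D3(BJ)/def2-SVP in the gas phase, in electronic energy, between the minima at the two ends of the path.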